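How high is the barrier to turning this amide about its axis? We begin at the drawing.

`c1(-c2n[n:4][c:6]([NH:5][C:3](=[O:1])[C:2](C)(C)C)o2)nc(Nc2c(ccc(c2)Cl)OC)sc1`

We read the moving part as C3-N5: C3 carries the carbonyl oxygen O1 and the tert-butyl group through C2, and N5 carries H5 and the oxadiazole ring through C6. No bond forms or breaks: this is a rotation about the bond from carbon to nitrogen in an N-aryl amide. The side of O1 is held by C6 at the start and by H5 at the end. The energies and coordinates were obtained with a neural network potential, OrbMol v2.

The forecaster, given only the drawing and the motion, took the start as the ordinary arrangement, with H5 facing the tert-butyl group and little steric strain, though with some lone-pair repulsion between O1 and the ring heteroatoms. The end form, it reasoned, pushed the ring against the tert-butyl group, and although the ring had a fairly slim profile, could twist and relieved the repulsion at O1, the cost had to exceed that of a simple amide. The barrier, it judged, came from losing the overlap of the lone pair on N5 with the carbonyl. It placed that barrier well below that of an ordinary alkyl amide, for the electron-poor ring already competed for the lone pair and could take it up fully at the saddle point, while the strain from the tert-butyl group was released on twisting. At the saddle point it pictured C3-N5 giving up its partial double-bond character and N5 pyramidalising, with the bond stretching toward a single bond between an acyl carbon and nitrogen.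

We take the energies first. Gas-phase electronic energy is meant, counted from the first minimum, if nothing else is said. We locate a saddle point 9.9 kcal/mol above the start in electronic energy. The path began from a single initial conformer. The guess of 14.0 kcal/mol for the barrier in electronic energy lay 4.1 kcal/mol too high. We also obtain 10.0 kcal/mol as the free energy of activation at 298 K (Grimme's treatment of low modes), and we count a return barrier of 7.6 kcal/mol in electronic energy. The second minimum sits 2.3 kcal/mol above the first in electronic energy. On end minus start in electronic energy the forecaster gave 5.5 kcal/mol, which is 3.2 kcal/mol too high. The free energy of the step at 298 K comes to 2.5 kcal/mol. The potential was fitted to ωB97M-V in def2-TZVPD.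

Next we follow the atoms. C3-N5 runs from 1.39 Å at the start to 1.47 Å in the transition structure and to 1.40 Å at the end. The forecast of 1.44 Å for the axis at the transition state turned out 0.03 Å too short. At the transition state the dihedral angle O1-C3-N5-H5 comes to 64°; it is about 165° at the start and about 10° at the end. The dihedral angle O1-C3-N5-C6 runs from about 5° at the start to -62° at the transition state and to about -175° at the end. The angle sum at N5 goes from 357° at the start to about 335° in the transition structure and to 360° at the end. At the transition state both groups on N5 lean toward O1, one on each face of the carbonyl plane. C6-N5 turns as well on the way. The twist about C6-N5 (zero when flat) moves from about 35° through about 35° at the saddle point to about 55°. A turn about C3-C2 comes with the motion. At the transition state C3-C2 measures 1.51 Å; it is 1.53 Å at the start and 1.53 Å at the end. Just one of the two paths over the top was computed.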